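`c1([C@@H:7](C)[C:6]([NH:4][c:1]2noc[cH:2]2)=[O:5])ccc(cc1)CC(C)C`

We begin at C6-N4, the moving part, with the carbonyl carbon C6 at one end and N4, bearing H4 and the isoxazole ring through C1, at the other. Here is the drawing: `c1([C@@H:7](C)[C:6]([NH:4][c:1]2noc[cH:2]2)=[O:5])ccc(cc1)CC(C)C` No bond forms or breaks: this is a turn around the carbon-nitrogen bond of an N-aryl amide. Behind C6 sits C7, the branched carbon that carries a methyl group and a benzene ring. OrbMol v2 (a neural network potential) provided energies and geometries.

The forecaster took the starting form, with H4 pointing away from O5, as the favoured one, its ring lying flat with the amide and its C2 hydrogen touching O5 weakly while the branched C7 stayed clear. Turning about C6-N4 broke the overlap between the nitrogen lone pair and the carbonyl, and the forecaster began from the cost of a simple secondary amide in the gas phase. That cost was trimmed, the forecaster reasoned, as the electron-poor isoxazole already shared the lone pair and the branched C7 strained the planar forms, though the start also lost its ring contact on twisting. At the end the forecaster saw H4 beside O5 and the ring pushed against C7, forcing a twist that hurt conjugation and left the dipoles less well aligned. That form was placed above the start, by a little more than an unbranched acyl group would give. At the saddle point the forecaster had C6-N4 losing its partial double bond character and stretching toward a single bond.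

Now the board fills in, and we put the neighbours of N4 on it first, with O5 as our landmark. The side of O5 is held by C1 at the start and by H4 at the end. We track that swap through the torsions. The torsion O5-C6-N4-C1 passes from about 0° through -66° at the saddle to about 170°. The dihedral angle O5-C6-N4-H4 reads 64° at the saddle, against about 175° at the start and about 15° at the end. Where do the neighbours sit at the top? At the saddle point C1 and H4 straddle the carbonyl plane and lean toward O5. What does N4 itself do on the way up? At the start the sum of the three bond angles at N4 is 360°, at the saddle point about 340°, at the end 356°. We move outward along N4-C1 to the isoxazole ring. The group joined through N4-C1 turns as well. The tilt about N4-C1, counted from flat, moves from about 5° through about 35° at the saddle to about 65°.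

Back on the axis, how far does the bond stretch? At the transition state C6-N4 stands at 1.45 Å; it is 1.37 Å at the start and 1.38 Å at the end. We set that beside the forecast. The guess of 1.44 Å for the axis at the saddle point turned out 0.01 Å too short. We then read the other bonds at C6, the one to the branched carbon and the one to the oxygen. C6-C7 stands at 1.51 Å at the saddle, against 1.53 Å at the start and 1.52 Å at the end. C6-O5 reads 1.20 Å in the transition structure, against 1.21 Å at the start and 1.21 Å at the end. One line about where these values come from belongs here. The potential was trained to match ωB97M-V in def2-TZVPD.

With the geometry on the board, we turn to the energy column. Counting starts at the starting minimum, with gas-phase electronic energy. Climbing from the start, we arrive at a barrier of 17.4 kcal/mol. The path began from one starting conformer. Now the forecaster's number goes up beside ours. On the barrier the forecaster offered 16.5 kcal/mol, which is 0.9 kcal/mol too low. What about the second minimum? The second minimum sits 4.3 kcal/mol above the first, leaving 13.1 kcal/mol for the reverse step. We write the second forecast beside it. For the end minus the start the forecast was 4.5 kcal/mol, 0.2 kcal/mol too high. One last note goes at the foot of the board. Only one of the two paths over the top was followed.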